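Which bonds have to be made and broken in `FC(F)[c:4]1nc[cH:3][n:8][n:5]1.O=[N+]([O-])c1cccc([C:9]#[CH:6])c1>>O=[N+]([O-])c1cccc(-[c:9]2[c:4](C(F)F)nc[cH:3][cH:6]2)c1.[N:8]#[N:5]`, and what margin do I keep on a further step of its class?

C4-C9 and C3-C6 are the two bonds to make, and C4-N5 and N8-C3 are the two to break. The step drawn here, read from left to right, is a Diels-Alder reaction of a triazine or pyridazine with an alkyne in which dinitrogen leaves in the same kinetic step. From the saddle point the path followed at this level leads down to the aromatic ring and dinitrogen and passes the bicyclic adduct's geometry without stopping at a minimum.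

Let us take the molecules one at a time. On the left stands the triazine `FC(F)[c:4]1nc[cH:3][n:8][n:5]1`, a six-membered ring of three nitrogen atoms and three carbon atoms. N5 and N8 are neighbours in that ring. C4 lies between N5 and the third ring nitrogen, which carries no label, and it bears a difluoromethyl group. C3 lies between N8 and an unlabelled ring carbon, and it bears one hydrogen. The partner is the alkyne `[CH:6]#[C:9]c1cccc([N+](=O)[O-])c1`, a benzene ring with a nitro group and an ethynyl group meta to each other. Its triple bond runs between C9 and C6. C9 is joined to the benzene ring, and C6 is the terminal carbon, with one hydrogen.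

On the right stand two molecules. One is `O=[N+]([O-])c1cccc(-[c:9]2[cH:6][cH:3]cn[c:4]2C(F)F)c1`, a pyridine whose six-membered ring is made of C4, C9, C6, C3, the unlabelled ring carbon and the unlabelled nitrogen. C9-C6, drawn triple in the alkyne, is a bond of this ring. The nitrophenyl group on C9 and the difluoromethyl group on C4 stand on neighbouring ring atoms. The other is dinitrogen, `[N:8]#[N:5]`, in which N5 and N8 are joined by a triple bond.

The energies are electronic, in the gas phase; one set of geometries, optimised at B3LYP-D3(BJ)/def2-SVP, serves both levels; reaction energies are differences between the separate, relaxed molecules of the two sides. At M06-2X/def2-TZVP this step's reaction energy is -100.4 kcal/mol; at ωB97M-V/def2-TZVP it is -101.9 kcal/mol: a shift of -1.5 kcal/mol. In this class, with 156 steps counted, the shift has its median at -1.3 kcal/mol; -2.0 kcal/mol to -0.8 kcal/mol holds eight of ten; this step is among those counted and lies inside that span. With a further step of this class in hand, its reaction energy at M06-2X/def2-TZVP less 1.3 kcal/mol stands for the one at ωB97M-V/def2-TZVP, with a margin of 0.7 kcal/mol, that span's farthest reach from its median; the margin is on the shift between the two levels alone, not on how accurate either level is. Worked on this step, -100.4 kcal/mol less 1.3 kcal/mol makes -101.7 kcal/mol, against -101.9 kcal/mol at ωB97M-V/def2-TZVP; the two values lie 0.2 kcal/mol apart, inside the margin.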